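Start with the ring. All four starting materials, `[O:10]=[C:1]1[O:7][C:8](c2ccccc2)=[C:5](Cl)[C:2]1=[O:3]`, `[O:10]=[C:1]1[O:7][C:8](c2ccccc2)=[C:5](F)[C:2]1=[O:3]`, `CCOC(=O)[C:5]1=[C:8](c2ccccc2)[O:7][C:1](=[O:10])[C:2]1=[O:3]` and `CCC(=O)[C:5]1=[C:8](c2ccccc2)[O:7][C:1](=[O:10])[C:2]1=[O:3]`, carry the same five-membered ring of C1, C2, C5, C8 and O7. C1 is a carbonyl carbon that holds O10 and sits between O7 and C2. C2 is a second carbonyl carbon, holding O3. C8 carries a phenyl group and is double-bonded to C5. C5 carries the group that changes from member to member, and it is attached right beside C2 and C8.

In the step itself, O7-C1 and C1-C2 break. C1 leaves with O10 as carbon monoxide, `[C-]#[O+]`, and the rest opens into a chain. In that chain C2 and O3 form the ketene end, and C8 and O7 form a ketone next to the phenyl group. The chloro member shows the whole change: `Cl[C:5]1=[C:8](c2ccccc2)[O:7][C:1](=[O:10])[C:2]1=[O:3]>>[O+:10]#[C-:1].Cl[C:5]([C:8](c1ccccc1)=[O:7])=[C:2]=[O:3]`, with `O=C=C(Cl)C(=O)c1ccccc1` as the open-chain product.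

As drawn, the four members fall into two pairs. In the chloro and fluoro members a single halogen atom stands on C5. In the ethoxycarbonyl and propanoyl members a carbonyl carbon stands on C5, with an ethoxy group on that carbonyl in the one and an ethyl group in the other.

The forecaster reasoned that the barrier should depend on how each group on C5 copes with the ketene that builds up at the transition state. It argued that a ketone carbonyl would spread out the developing ketene best, so the propanoyl member should have the lowest barrier. It expected the ester group to do the same job more weakly because its alkoxy oxygen would feed its own carbonyl, so the ethoxycarbonyl member should come next. The forecaster judged that chlorine would be roughly neutral and that the chloro member should come third. It reasoned that fluorine would be the worst on account of its lone pairs and strong inductive pull, so the fluoro member should have the highest barrier.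

For the energies that come next, barriers are counted from the reactant at its lowest located minimum; unless something else is named they are given in electronic energy, in the gas phase, at ωB97M-V/def2-TZVP//B3LYP-D3(BJ)/def2-SVP. Set against the calculation, the blind forecast that the barriers would rise in the order the propanoyl member, the ethoxycarbonyl member, the chloro member and the fluoro member does not hold: in rising order of the barrier in electronic energy above the reactant at its lowest located minimum at ωB97M-V/def2-TZVP//B3LYP-D3(BJ)/def2-SVP in the gas phase: the ethoxycarbonyl member, 28.3 kcal/mol; the propanoyl member, 29.6 kcal/mol; the chloro member, 33.2 kcal/mol, and the fluoro member, 33.7 kcal/mol, about the same. Between them the four barriers span a range of 5.4 kcal/mol between the lowest and the highest value of the barrier in electronic energy above the reactant at its lowest located minimum at ωB97M-V/def2-TZVP//B3LYP-D3(BJ)/def2-SVP in the gas phase in the series.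

Now the reaction energies. In the calculation, in rising order of the reaction energy in electronic energy between the separate, relaxed molecules of the two sides at ωB97M-V/def2-TZVP//B3LYP-D3(BJ)/def2-SVP in the gas phase: the propanoyl member, 11.0 kcal/mol; the ethoxycarbonyl member, 12.2 kcal/mol; the chloro member, 19.8 kcal/mol; the fluoro member, 23.7 kcal/mol. Does the reaction energy go along with the barrier here?

Among the four members, in four of the five pairs that differ in both, the lower barrier in electronic energy above the reactant at its lowest located minimum at ωB97M-V/def2-TZVP//B3LYP-D3(BJ)/def2-SVP in the gas phase goes with the lower reaction energy between the separate, relaxed molecules of the two sides, in the other one with the higher.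

The next thing to look at is the O7-C1 distance at the transition state. In rising order of the length of O7-C1 at the transition state: the ethoxycarbonyl member, 2.07 Å, and the propanoyl member, 2.09 Å, about the same; the chloro member, 2.16 Å; the fluoro member, 2.24 Å. Does that distance go along with the barrier?

Among the four members, in every pair that differs in both, the lower barrier in electronic energy above the reactant at its lowest located minimum at ωB97M-V/def2-TZVP//B3LYP-D3(BJ)/def2-SVP in the gas phase goes with the shorter O7-C1 distance at the transition state; in one further pair the barrier differs though that distance does not.

The other breaking bond is C1-C2. In rising order of the length of C1-C2 at the transition state: the ethoxycarbonyl member, 2.09 Å, and the propanoyl member, 2.09 Å, about the same; the chloro member, 2.15 Å; the fluoro member, 2.25 Å. Does the C1-C2 distance go along with the barrier as well?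

Among the four members, in every pair that differs in both, the lower barrier in electronic energy above the reactant at its lowest located minimum at ωB97M-V/def2-TZVP//B3LYP-D3(BJ)/def2-SVP in the gas phase goes with the shorter C1-C2 distance at the transition state; in one further pair the barrier differs though that distance does not.

Distances are one measure of the two breaking bonds, and bond orders are another. By bond order is meant the Wiberg bond order in the IAO basis, at B3LYP-D3(BJ)/def2-SVP. On that measure, in rising order of the share of its change in bond order that C1-C2 has made at the transition state: the ethoxycarbonyl member, 60%, and the propanoyl member, 60%, about the same; the chloro member, 66%; the fluoro member, 73%. Take the chloro member: O7-C1 stands at 82% of its change in bond order at the transition state of the chloro member, and O7-C1 is further along than C1-C2 at the transition state of the chloro member. For the fluoro member, O7-C1 stands at 85% of its change in bond order at the transition state of the fluoro member. Turning to the ester group, O7-C1 stands at 76% of its change in bond order at the transition state of the ethoxycarbonyl member, and O7-C1 is further along than C1-C2 at the transition state of the ethoxycarbonyl member. The ketone group on C5 gives a close parallel in its own numbers: O7-C1 stands at 77% of its change in bond order at the transition state of the propanoyl member, and O7-C1 is further along than C1-C2 at the transition state of the propanoyl member. The transition state is late in all four members.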